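Student: What happens to the atoms in `Fc1ccccc1/[CH:2]=[CH:9]/[CH2:7][Si:8](F)(F)F>>Fc1ccccc1[C@H:2]([CH:9]=[CH2:7])[Si:8](F)(F)F`?

Tutor: Let us take the reacting atoms in turn, beginning with the left side, `Fc1ccccc1/[CH:2]=[CH:9]/[CH2:7][Si:8](F)(F)F`. C2 carries one hydrogen and a phenyl ring with a fluorine on the ring carbon next to the point of attachment. C9 carries one hydrogen and is joined to C2 by the double bond, which is drawn trans. C7 is a methylene carbon that stands between C9 and silicon. Si8 carries three fluorines, and C7 is its one carbon partner.

As drawn, from left to right, this step is a 1,3-silyl shift of an allylsilane.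

The right side is `[CH2:7]=[CH:9][C@@H:2](c1ccccc1F)[Si:8](F)(F)F`, an isomer of the reactant. Si8 passes from C7 to C2: the Si8-C7 bond breaks and the new Si8-C2 bond forms. In the same step C7-C9 rises to a double bond and C9-C2 drops to a single bond. C7 is now a methylene end with C9 as its one carbon partner. C2 now bears four different groups: its hydrogen, the fluorinated ring, the trifluorosilyl group and the vinyl group made up of C9 and C7. It is drawn with a defined configuration.

Reaction energies are differences between the reactant and the product, each at its lowest located minimum; the energies are electronic, in the gas phase; both levels are run on one set of geometries, from B3LYP-D3(BJ)/def2-SVP.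

At B3LYP/def2-SVP this step's reaction energy is 7.7 kcal/mol; at B3LYP-D3(BJ)/def2-SVP it is 5.4 kcal/mol: the reaction energy shifts by -2.3 kcal/mol.

Within the class, over 227 counted steps, the same change of level shifts the reaction energy by -2.0 kcal/mol in the median, by -2.8 kcal/mol to -0.7 kcal/mol in eight of ten; this step is among those counted and lies inside that span.

For a further step in this class, the class's rule gives its reaction energy at B3LYP-D3(BJ)/def2-SVP as the one at B3LYP/def2-SVP less 2.0 kcal/mol, give or take 1.3 kcal/mol, as far as that span reaches from the median; the margin tells how well the one level can stand in for the other in this class, not how accurate either is.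

For this step the rule yields 7.7 kcal/mol less 2.0 kcal/mol, that is 5.7 kcal/mol; at B3LYP-D3(BJ)/def2-SVP the calculation gives 5.4 kcal/mol; 0.3 kcal/mol apart, inside the margin.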